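Which bonds have to be made and broken in `CC(C)/[CH:8]=[S+:5]/[O-:4].C/[CH:2]=[CH:1]\C(F)(F)F>>CC(C)[C@H:8]1[S:5][O:4][C@@H:2](C)[C@H:1]1C(F)(F)F`, and how does its barrier come out?

As drawn, from left to right, this step is a 1,3-dipolar cycloaddition of a sulfine (a thiocarbonyl oxide) to an alkene.

Start with the bonds to make: C8-C1 and O4-C2 are the two new bonds, and neither exists in the reactants. As for bonds broken, the drawn structures show none lost. C8-S5 drops to a single bond, and C1-C2 drops to a single bond. S5-O4 is drawn as a single bond on both sides of the arrow.

Now look at the two molecules. The sulfine `CC(C)/[CH:8]=[S+:5]/[O-:4]` carries its formal charges on neighbouring atoms: a plus charge on S5 and a minus charge on O4. C8 holds one hydrogen and an isopropyl group. The isopropyl group and O4 are drawn on opposite sides of the C8-S5 double bond.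

The alkene `C/[CH:2]=[CH:1]\C(F)(F)F` has two differently substituted carbons. C2 holds a methyl group and one hydrogen, and C1 holds a trifluoromethyl group and one hydrogen. The methyl and trifluoromethyl groups are drawn on the same side of the C1-C2 double bond.

The labels pair the ends: C8 of the sulfine joins C1, the carbon with the trifluoromethyl group, and O4 joins C2, the carbon with the methyl group. The transition state is endo, and at that saddle point the reacting atoms form a ring of five atoms.

The product `CC(C)[C@H:8]1[S:5][O:4][C@@H:2](C)[C@H:1]1C(F)(F)F` holds a new five-membered ring containing sulfur and oxygen side by side, and it carries no formal charges. C8, C2 and C1 are now stereocentres, each bearing one hydrogen and its original group.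

Barriers from the separated molecules, in electronic energy, in the gas phase, on geometries optimised at B3LYP-D3(BJ)/def2-SVP.

Between M06-2X/def2-TZVP and ωB97M-V/def2-TZVP this step's barrier moves by 0.0 kcal/mol: from 17.7 kcal/mol to 17.7 kcal/mol.

Of its class 423 steps are computed alike: for them that move has a median of +0.3 kcal/mol, and eight of ten lie between -0.3 kcal/mol and +0.8 kcal/mol: this step lies inside that span.

Between M06-2X/def2-TZVP and ωB97M-V/def2-TZVP the class's median move is small, +0.3 kcal/mol: on a next step of this class computed alike it is the allowance that counts: 0.6 kcal/mol around the barrier at M06-2X/def2-TZVP with the median added, as in eight of ten or more of these steps.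

For this step the sum is 18.0 kcal/mol and the barrier at ωB97M-V/def2-TZVP 17.7 kcal/mol: 0.3 kcal/mol apart, within the allowance.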